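Drawn in full, the step is `C[C:1]([CH:2]=[CH2:8])=[CH2:4].CC[C:3]#[C:6]C(=O)OC>>CC[C:3]1=[C:6](C(=O)OC)[CH2:8][CH:2]=[C:1](C)[CH2:4]1`. In the first molecule a methyl group sits on C1, next to the methylene end C4, and C2 carries a single hydrogen next to the other methylene end, C8. In the second molecule an ethyl group sits on C3 and the ester group sits on C6. Two bonds form, C8-C6 and C4-C3, and C3, C6, C8, C2, C1 and C4 make up a ring of six atoms in the product. C8-C2 and C1-C4 drop to single bonds, C3-C6 drops from a triple to a double bond, and C2-C1 rises to a double bond.

The step drawn here, read from left to right, is a Diels-Alder reaction with an alkyne as the dienophile. Turning an acyl group about its bond to the alkyne carbon can give more than one saddle point, and only one of them is given here, so its barrier is not shown to be the lowest; in a check of twelve reactions of ester and ketone alkynes (b3lyp-d3bj with def2-svp, three starts each, one group turned) two or three were found, the next about as high as the lowest on ten.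

How high is the barrier of this saddle point? And what number stands for the same saddle point once the kind of energy or the starting point of the count is changed?

For all that comes, unless the sentence names something else, read every energy as electronic energy at ωB97M-V/def2-TZVP on geometries from B3LYP-D3(BJ)/def2-SVP in the gas phase and every barrier as measured from the separated molecules. On that footing the climb to the saddle point is a 21.1 kcal/mol barrier in electronic energy above the separated molecules at ωB97M-V/def2-TZVP//B3LYP-D3(BJ)/def2-SVP in the gas phase.

What happens when the bare electronic energy gives way to the next kind? The zero-point energy brings a 21.9 kcal/mol barrier in electronic energy with zero-point energy above the separated molecules at ωB97M-V/def2-TZVP//B3LYP-D3(BJ)/def2-SVP in the gas phase. The barrier, counted from the separated molecules, moves by 0.8 kcal/mol when electronic energy with zero-point energy takes the place of electronic energy at B3LYP-D3(BJ)/def2-SVP in the gas phase: the two values count as about the same. For enthalpy, the climb comes out as a 21.5 kcal/mol barrier in enthalpy above the separated molecules at ωB97M-V/def2-TZVP//B3LYP-D3(BJ)/def2-SVP in the gas phase.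

And for free energy? Here the calculation places the saddle point at a 35.0 kcal/mol barrier in free energy (harmonic, 1 atm) above the separated molecules at ωB97M-V/def2-TZVP//B3LYP-D3(BJ)/def2-SVP in the gas phase. The barrier, counted from the separated molecules, rises by 13.9 kcal/mol when free energy (harmonic, 1 atm) takes the place of electronic energy at B3LYP-D3(BJ)/def2-SVP in the gas phase. The treatment of low modes leads to a 35.5 kcal/mol barrier in free energy (low modes after Grimme, 1 atm) above the separated molecules at ωB97M-V/def2-TZVP//B3LYP-D3(BJ)/def2-SVP in the gas phase.

What remains is the standard state. The standard state of a free energy for dissolved molecules is the reference concentration, a fixed amount of substance per volume, at which each species is counted. With that choice, the step has a 33.1 kcal/mol barrier in free energy (harmonic, 1 M) above the separated molecules at ωB97M-V/def2-TZVP//B3LYP-D3(BJ)/def2-SVP in the gas phase. The low modes treated as before give a 33.7 kcal/mol barrier in free energy (low modes after Grimme, 1 M) above the separated molecules at ωB97M-V/def2-TZVP//B3LYP-D3(BJ)/def2-SVP in the gas phase.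

From where is the climb counted? A second starting point gives the saddle point a 24.1 kcal/mol barrier in electronic energy above the complex of the two partners at ωB97M-V/def2-TZVP//B3LYP-D3(BJ)/def2-SVP in the gas phase. The same complex serves as the zero for a 25.9 kcal/mol barrier in free energy (harmonic, 1 M) above the complex of the two partners at ωB97M-V/def2-TZVP//B3LYP-D3(BJ)/def2-SVP in the gas phase. Counted from the complex of the two partners the barrier in electronic energy at B3LYP-D3(BJ)/def2-SVP in the gas phase is 4.8 kcal/mol higher than counted from the separated molecules. The depth of the complex is no sharp number here: in a double-zeta basis close partners borrow each other's basis functions, and that lowers both the complex and the transition state by a few kcal/mol against the separated molecules.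

Where does the step lead? The path ends with a reaction energy that comes to -63.6 kcal/mol in electronic energy between the minima at the two ends of the path at B3LYP-D3(BJ)/def2-SVP in the gas phase. The step also has a reaction energy that comes to -62.5 kcal/mol in electronic energy between the minima at the two ends of the path at ωB97M-V/def2-TZVP//B3LYP-D3(BJ)/def2-SVP in the gas phase.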